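Which bonds between the labelled atoms have to be made, and which broken, in `C[C:6]([CH+]/[CH:1]=[CH:3]/C)=[CH2:5]>>C[C+:6]1C=[CH:1][C@@H:3](C)[CH2:5]1`? The step drawn here, read from left to right, is a 4 pi electrocyclic ring closure of a pentadienyl cation. One new bond, C5-C3, has to form, and no bond breaks outright. The reactant is an open-chain cation with five carbons in a row: C5, C6, an unlabelled carbon, C1 and C3. The formal positive charge stands on the unlabelled carbon, which bears one hydrogen and lies between C6 and C1. On one side of it is the double bond C5-C6, and on the other the double bond C1-C3. C5 is a methylene end with two hydrogens. C6 carries a methyl group, and C1 carries one hydrogen. C3, the other end of the chain, carries one hydrogen and a methyl group. The double bond C1-C3 is drawn trans, with that methyl group and the unlabelled carbon on opposite sides. The two chain ends, C5 and C3, are the atoms that join. C5-C3 forms, C5-C6 drops to a single bond, and C1-C3 drops to a single bond. The product is a cyclopentenyl cation, in which the new bond closes a five-membered ring of C3, C5, C6, the unlabelled carbon and C1. The one double bond of this ring joins the unlabelled carbon to C1, and the formal positive charge now stands on C6, which keeps its methyl group. C3 now bears a hydrogen, a methyl group, C1 and C5, and is drawn as a stereocentre of one configuration. Both barriers are electronic energies in the gas phase, counted from the reactant at its lowest located minimum, on geometries from B3LYP-D3(BJ)/def2-SVP. -1.7 kcal/mol: by so much this step's barrier moves from B3LYP/def2-SVP, 14.1 kcal/mol, to B3LYP-D3(BJ)/def2-SVP, 12.4 kcal/mol. Over 188 steps of the class, computed alike, that change has a median of -1.3 kcal/mol; its middle eight tenths run from -2.4 kcal/mol to -0.2 kcal/mol: this step lies inside that span. The barrier at B3LYP/def2-SVP with the class's median added came within 1.1 kcal/mol of the barrier at B3LYP-D3(BJ)/def2-SVP in eight of ten or more of these steps: allow for as much on a next step of the class. This step's own sum, 12.8 kcal/mol, misses its barrier at B3LYP-D3(BJ)/def2-SVP by 0.4 kcal/mol: within the allowance; without the median added the miss is 1.7 kcal/mol; this step is one of the 188 steps counted.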